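In `CC(=O)[N-:4]/[N+:2](C)=[N:5]/C(F)(F)F.N#CC[C:8]#[CH:7]>>CC(=O)[N:4]1[N:2](C)[N:5](C(F)(F)F)[CH:7]=[C:8]1CC#N` two bonds have to be made, N5-C7 and N4-C8, and the drawing shows none that breaks. N4 carries the acetyl group and a formal negative charge, N2 carries the methyl group and a formal positive charge, and N5 carries the trifluoromethyl group. N2 is joined to both N4 and N5, so the nitrogen chain offers its two ends to the two carbons of the triple bond. In the other molecule, C7 is the terminal carbon with its hydrogen, and C8 bears the cyanomethyl group. N5-N2 is drawn double and drops to a single bond. C7-C8 is drawn triple and drops to a double bond. The product is drawn with no formal charges and holds a five-membered ring of N4, N2, N5, C7 and C8.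

The step drawn here, read from left to right, is a 1,3-dipolar cycloaddition of an azimine to an alkyne.

The saddle point and the minima on both sides were optimised at B3LYP-D3(BJ)/def2-SVP in the gas phase. At that saddle point the reacting atoms form a five-membered ring. Every other level in this discussion is a single point on those geometries. Three questions stay open. What does a change of level do to the barrier of this step? How high is the barrier at each level? And what is the reaction energy at each of them?

What follows is electronic energy at B3LYP-D3(BJ)/def2-SVP in the gas phase wherever nothing else is named, with each barrier counted from the separated molecules.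

Take the shifts one functional at a time. In electronic energy in the gas phase, the change from B3LYP-D3(BJ)/def2-SVP to PBE0-D3(BJ)/def2-TZVP//B3LYP-D3(BJ)/def2-SVP raises the barrier, counted from the separated molecules, by 4.1 kcal/mol. The next functional carries the same basis set, and in electronic energy in the gas phase, the change from B3LYP-D3(BJ)/def2-SVP to ωB97M-V/def2-TZVP//B3LYP-D3(BJ)/def2-SVP raises the barrier, counted from the separated molecules, by 6.6 kcal/mol.

Now the barriers themselves. The geometry's own level yields a barrier in electronic energy above the separated molecules at B3LYP-D3(BJ)/def2-SVP in the gas phase that comes to 3.5 kcal/mol. With its basis set exchanged, the calculation arrives at a barrier in electronic energy above the separated molecules at B3LYP-D3(BJ)/6-31G(d)//B3LYP-D3(BJ)/def2-SVP in the gas phase that comes to 2.5 kcal/mol. The level of the first shift yields a barrier in electronic energy above the separated molecules at PBE0-D3(BJ)/def2-TZVP//B3LYP-D3(BJ)/def2-SVP in the gas phase that comes to 7.6 kcal/mol. The level of the second shift yields a barrier in electronic energy above the separated molecules at ωB97M-V/def2-TZVP//B3LYP-D3(BJ)/def2-SVP in the gas phase that comes to 10.1 kcal/mol.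

What separates the two ends of the path at these levels? The geometry's own level returns a -71.3 kcal/mol reaction energy in electronic energy between the separate, relaxed molecules of the two sides at B3LYP-D3(BJ)/def2-SVP in the gas phase. With its basis set exchanged, the figure is a -70.4 kcal/mol reaction energy in electronic energy between the separate, relaxed molecules of the two sides at B3LYP-D3(BJ)/6-31G(d)//B3LYP-D3(BJ)/def2-SVP in the gas phase. The level of the first shift returns a -71.5 kcal/mol reaction energy in electronic energy between the separate, relaxed molecules of the two sides at PBE0-D3(BJ)/def2-TZVP//B3LYP-D3(BJ)/def2-SVP in the gas phase. The level of the second shift closes the series with a -69.6 kcal/mol reaction energy in electronic energy between the separate, relaxed molecules of the two sides at ωB97M-V/def2-TZVP//B3LYP-D3(BJ)/def2-SVP in the gas phase.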